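I begin with the bonds. `[Ni:5]([CH2:4][CH2:3]c1c(cc(c(c1)[C@H]1C(=O)N(C)C(=O)N1C)Cl)Cl)(<-[C:2]1N(C)C(C)=C(C)N1C)[Br:6]>>[NiH:5]<-1([Br:6])(<-[CH2:4]=[CH:3]1c1c(cc(c([C@@H]2N(C)C(=O)N(C2=O)C)c1)Cl)Cl)<-[C:2]1N(C)C(=C(C)N1C)C`. As drawn, Ni5-H3 forms while C3-H3 breaks; C3 joins Ni5 as part of the bound alkene. As drawn, the step is a beta-hydride elimination at nickel. I keep one nickel centre in view. The neural network potential OrbMol v2 gave both geometries and energies. I turn to the metal. The ligands on Ni5 at the start include a tetramethyl imidazolylidene carbene and bromide. Ni5 also holds the alkyl chain at C4, and C3 carries a dichlorophenyl ring with a hydantoin ring on it. It is not drawn, but at the start H3 and C3 are already held by Ni5, an agostic contact. On Ni5, C4 lies opposite C2 at the start and the former H3 opposite Br6 at the end; rearranged forms were left out.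

The forecaster was given the drawing, the kind of step, the method and a note on the starting form, and no number. The forecaster took the start as already primed, with H3 held near Ni5 and C3-H3 weakened. Little reorganisation seemed needed, as H3 only had to slide from C3 onto Ni5 while C3 swung toward an electron-poor metal, and that pointed to a low barrier. The dichlorophenyl ring on C3 looked like a mild help to the forming alkene, though its bulk and an ortho chlorine were taken to hold C3 farther from the metal than C4. The forecaster set the distant hydantoin ring aside as a spectator. In the product, the forecaster liked hydride opposite the weak donor bromide, but the alkene opposite the carbene was thought to sit poorly, and a strong Ni5-C4 sigma bond was being traded for Ni5-H3 and a side-on alkene. From that, the forecaster judged the step mildly uphill, with a shallow well at the end. It reasoned that a mildly uphill step meant a late saddle point, with Ni5-H3 almost fully formed.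

Now I open the calculation. All three points were computed with paired spins, as a singlet. I follow the moving hydrogen first. Ni5-H3 passes from 1.64 Å in the starting form to 1.45 Å at the top of the barrier and to 1.44 Å in the final form. The forecast of 1.47 Å for Ni5-H3 at the transition state was 0.02 Å too long. C3-H3 is 1.21 Å in the starting form. No length is given for C3-H3 at the saddle, where the method is less certain. The angle C3-H3-Ni5 is 95° in the starting form. I walk the chain next. In the starting form Ni5-C3 reads 2.12 Å. Ni5-C4 goes from 1.89 Å in the starting form to 1.99 Å at the top of the barrier. C4-C3 runs from 1.48 Å through 1.40 Å at the top of the barrier to 1.36 Å. I finish the geometry with the other ligands. Ni5-C2 moves from 1.96 Å in the starting form to 1.91 Å at the top of the barrier and to 1.87 Å in the final form. In the starting form Ni5-Br6 is 2.30 Å, at the top of the barrier 2.37 Å, in the final form 2.41 Å. OrbMol v2 was fitted to ωB97M-V/def2-TZVPD; a small network taught at that level on like steps corrected its electronic energies. I come to the energies. Barriers count from the first minimum, in gas-phase electronic energy. I read a barrier that comes to 2.1 kcal/mol. A single initial conformer lies behind the barrier. On the barrier the forecaster offered 6.0 kcal/mol, which is 3.9 kcal/mol too high. The second minimum sits 1.5 kcal/mol below the first. For end minus start the guess came to 3.0 kcal/mol, 4.5 kcal/mol too high. In one direction, forward or back, the barrier lies near the method's error. Zero-point energy is not part of the electronic energies, and a hydrogen moves in this step. Only this step of the cycle was computed.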